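`[RhH2+:6]<-1<-2(<-[P:8](CC[P:3]1(c1ccccc1)c1ccccc1)(c1ccccc1)c1ccccc1)(<-[OH:4]C)<-[CH:1]([C@@H](OC(=[O:5])C(C)(C)C)C#N)=[CH2:7]2`

P3 and P8, the methanol oxygen, H6 with its fellow hydride and the alkene C1-C7 all sit on Rh6. H4 sits on the methanol oxygen. The carbon on C1 carries a cyano group and a pivalate ester, with O5 as its carbonyl oxygen. Here is the step. `[RhH2+:6]<-1<-2(<-[P:8](CC[P:3]1(c1ccccc1)c1ccccc1)(c1ccccc1)c1ccccc1)(<-[OH:4]C)<-[CH:1]([C@@H](OC(=[O:5])C(C)(C)C)C#N)=[CH2:7]2>>[RhH+:6]<-1(<-[OH:4]C)([C@H:1]([CH3:7])[C@H](C#N)OC(C(C)(C)C)=[O:5])<-[P:3](c2ccccc2)(CC[P:8]1(c1ccccc1)c1ccccc1)c1ccccc1` Arrows mark atoms through which ligands lend electrons to the metal, and arrows from neighbouring carbons stand together for one side-on hold. Both geometries and energies were computed with the neural network potential OrbMol v2. In the starting complex Rh6 carries bis(diphenylphosphino)ethane and methanol. The whole is a cation with one charge, treated without a counterion. What happens here is a hydride shift from a cationic rhodium dihydride to the end carbon of a bound alkene. C7-H6 forms while Rh6-H6 and Rh6-C7 turn into an agostic contact. The alkene starts lined up with the bond from Rh6 to H6, so no turn is in the barrier.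

The forecast came blind: it had the structures, the kind of step and a remark on the starting form, and no number. It took the cationic metal for electron-poor, held by a rigid chelate, and judged its hydrides labile. H6 had only a short slide onto the open end carbon C7, while C1 stayed on the metal. The cyano and ester groups pulled electrons from the alkene, and the forecaster thought this made it a better acceptor and the new metal-carbon bond strong, which kept the barrier low. It counted the main cost as the partial loss of the electrons the metal lent back to the alkene. It called the step downhill, with a carbon-hydrogen bond and a metal-alkyl bond replacing a metal-hydride bond and the side-on hold, though the open site on the product and the shifting phosphines held back the gain, and a weak contact from a nearby carbon-hydrogen bond or O5 won part of it back. A downhill step with a small barrier suggested an early saddle point, with Rh6-H6 only somewhat stretched.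

Now the calculation. I start with the moving hydrogen. At the saddle point Rh6-H6 measures 1.62 Å; it is 1.58 Å at the start and 1.90 Å at the end. The guess of 1.70 Å for Rh6-H6 at the transition state turned out 0.08 Å too long. Now the carbons. Rh6-C7 comes to 2.23 Å at the saddle, against 2.25 Å at the start and 2.35 Å at the end. C1-C7 reads 1.42 Å at the saddle point, against 1.38 Å at the start and 1.50 Å at the end. C7-H6 is 1.17 Å at the end. No length is given for C7-H6 in the transition state, where the method is less sure. At the end H6 and C7 are held by Rh6 in an agostic contact that is not drawn. Rh6-C1 runs from 2.14 Å in the transition structure to 2.07 Å at the end. Then the phosphines. Rh6-P8 runs from 2.37 Å at the start to 2.32 Å at the saddle point and to 2.23 Å at the end. At the start Rh6-P3 is 2.27 Å, at the transition state 2.31 Å, at the end 2.35 Å. I look at the far side of the molecule. At the start the contact H4···O5 is 1.8 Å, at the transition state 1.8 Å, at the end 1.7 Å. One arrangement of the ligands was computed. Energies last. OrbMol v2 was fitted to ωB97M-V/def2-TZVPD, and a small network trained at that level on like steps corrected its electronic energies. The electronic energies include no zero-point energy, while a hydrogen moves in this step. The scale is gas-phase electronic energy, from the starting minimum. I read a saddle point 3.5 kcal/mol above the start. The path started from one initial conformer. For the barrier the guess came to 7.0 kcal/mol, 3.5 kcal/mol too high. The end lies 3.1 kcal/mol below the start. For the end minus the start the forecast was -9.0 kcal/mol, 5.9 kcal/mol too low.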